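I look at the two structures before anything else. The diene is `Br[C:1]([CH:6]=[CH2:8])=[CH2:2]`. Bromine sits on C1, an inner carbon of the four-carbon chain, and C2 and C8 are its two methylene ends. The other molecule is `O=C1OCC[C:3]1=[CH2:4]`. Its exocyclic double bond joins C3 and C4. C3 is a ring atom of a five-membered lactone and stands next to the carbonyl carbon. C4 is a plain methylene end.

Now I draw the changes. C8-C3 forms. C2-C4 forms. C6-C1 rises to a double bond. C8-C6 drops to a single bond, and C1-C2 and C3-C4 do too. The reacting atoms form a ring of six at the endo transition state. C3 ends up shared by two rings in `O=C1OCC[C@]12CC=C(Br)CC2`.

How high is the climb? The forecaster reasoned that the carbonyl group next to C3 would help the lactone partner accept electrons. It thought that the bromine would do little for the donating ability of the diene, so that the electronic match would be middling. It also expected the attack at the already disubstituted C3 to be hard. It reasoned that giving up the conjugation of the lactone should add to the cost. For the reaction energy, the forecaster argued that trading two pi bonds for two sigma bonds should release plenty of energy. It thought that the new quaternary centre would take some of that back.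

I fix the convention now: what follows is electronic energy at ωB97M-V/def2-TZVP on geometries from B3LYP-D3(BJ)/def2-SVP in the gas phase wherever nothing else is named, with each barrier counted from the separated molecules. For the saddle point I get an 18.0 kcal/mol barrier in electronic energy above the separated molecules at ωB97M-V/def2-TZVP//B3LYP-D3(BJ)/def2-SVP in the gas phase. On the barrier, the blind forecast of 24.0 kcal/mol for the barrier in electronic energy above the separated molecules at ωB97M-V/def2-TZVP//B3LYP-D3(BJ)/def2-SVP in the gas phase came out 6.0 kcal/mol too high. The product side comes next, with a reaction energy of -49.5 kcal/mol in electronic energy between the separate, relaxed molecules of the two sides at ωB97M-V/def2-TZVP//B3LYP-D3(BJ)/def2-SVP in the gas phase. The blind forecast of -38.0 kcal/mol for the reaction energy in electronic energy between the separate, relaxed molecules of the two sides at ωB97M-V/def2-TZVP//B3LYP-D3(BJ)/def2-SVP in the gas phase came out 11.5 kcal/mol too high.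

From where do I count? I try a second starting point for the same saddle point. It now stands for a 21.3 kcal/mol barrier in electronic energy above the complex of the two partners at ωB97M-V/def2-TZVP//B3LYP-D3(BJ)/def2-SVP in the gas phase.

Next I keep the geometries and change the level. I note that keeping the structures of the saddle point and of the minima on both sides as B3LYP-D3(BJ)/def2-SVP gave them, the barrier in electronic energy above the separated molecules in the gas phase is 10.7 kcal/mol at B3LYP-D3(BJ)/def2-SVP, 14.6 kcal/mol at B3LYP-D3(BJ)/def2-TZVP, 17.1 kcal/mol at M06-2X/def2-TZVP, 11.9 kcal/mol at PBE0-D3(BJ)/def2-TZVP and 18.0 kcal/mol at ωB97M-V/def2-TZVP.

The medium is my final check. For acetonitrile, going from the gas phase to the SMD (solvation model based on density) continuum model of acetonitrile at B3LYP-D3(BJ)/def2-SVP, in electronic energy, lowers the barrier, counted from the separated molecules, by 1.4 kcal/mol. For toluene, going from the gas phase to the SMD (solvation model based on density) continuum model of toluene at B3LYP-D3(BJ)/def2-SVP, in electronic energy, moves the barrier, counted from the separated molecules, by 0.3 kcal/mol, which counts as about the same.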